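`[H]/N=[CH:5]\[CH:3]=O.C/[CH:2]=[CH:4]\N`

Two carbon-carbon bonds have to be made here, C4-C5 and C2-C3, and one has to be given up, C3-C5. The partners are `[H]/N=[CH:5]\[CH:3]=O`, where the imine carbon C5 is joined directly to the aldehyde carbon C3, and `C/[CH:2]=[CH:4]\N`, an alkene with a methyl group on C2 and an amino group on C4. In the product `[H]/N=[CH:5]\[CH:4](N)[CH:2](C)[CH:3]=O` the two alkene carbons stand between C5 and C3. C4 still carries its amino group and is now bonded to the imine carbon. C2 still carries its methyl group and is now bonded to the aldehyde carbon. C4-C2 drops to a single bond. Read as a whole, the alkene has been slipped into the bond that linked the imine and the aldehyde.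

All the reacting atoms are carbons, and at the saddle point C2, C3, C4 and C5 form a ring of four atoms. The saddle point and the minima on both sides of it were optimised at B3LYP-D3(BJ)/def2-SVP; the other levels are single points on those structures.

As somebody who wants to know what such a number is worth, I ask two things. How high does this insertion stand above the free partners? And how much does the answer depend on the level named beside it?

To fix the terms, what follows is electronic energy at B3LYP-D3(BJ)/def2-SVP in the gas phase wherever nothing else is named, with each barrier counted from the separated molecules.

The shifts come before the barriers, starting with the level that keeps the same basis set. In electronic energy in the gas phase, the change from B3LYP-D3(BJ)/def2-SVP to B3LYP/def2-SVP//B3LYP-D3(BJ)/def2-SVP raises the barrier, counted from the separated molecules, by 6.7 kcal/mol. Next, in electronic energy in the gas phase, the change from B3LYP-D3(BJ)/def2-SVP to M06-2X/def2-TZVP//B3LYP-D3(BJ)/def2-SVP raises the barrier, counted from the separated molecules, by 3.8 kcal/mol. For the remaining level, in electronic energy in the gas phase, the change from B3LYP-D3(BJ)/def2-SVP to ωB97M-V/def2-TZVP//B3LYP-D3(BJ)/def2-SVP raises the barrier, counted from the separated molecules, by 4.1 kcal/mol.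

Now the heights themselves. At the geometry's own level the calculation finds a 39.8 kcal/mol barrier in electronic energy above the separated molecules at B3LYP-D3(BJ)/def2-SVP in the gas phase. Next comes a 46.5 kcal/mol barrier in electronic energy above the separated molecules at B3LYP/def2-SVP//B3LYP-D3(BJ)/def2-SVP in the gas phase. The third entry is a 43.6 kcal/mol barrier in electronic energy above the separated molecules at M06-2X/def2-TZVP//B3LYP-D3(BJ)/def2-SVP in the gas phase. The series closes with a 43.9 kcal/mol barrier in electronic energy above the separated molecules at ωB97M-V/def2-TZVP//B3LYP-D3(BJ)/def2-SVP in the gas phase.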